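`C[Si:9](C)(C)[CH2:4][C:7](C1CC1)=[O:2]`

A trimethylsilyl group sits on C4 of `C[Si:9](C)(C)[CH2:4][C:7](=[O:2])C1CC1`, and C4 is joined to the carbonyl carbon C7, which bears O2 and a cyclopropyl ring. The partner `CCC[C:7](=[O:2])[CH2:4][Si:9](C)(C)C` has the same silicon-bearing methylene and the same carbonyl, with a propyl chain on C7 in place of the ring. The reaction as drawn for the ring is `C[Si:9](C)(C)[CH2:4][C:7](C1CC1)=[O:2]>>C[Si:9](C)(C)[O:2][C:7](C1CC1)=[CH2:4]`. Silicon moves from carbon to oxygen. Si9-O2 forms and Si9-C4 breaks; C4-C7 rises to a double bond and C7-O2 drops to a single bond.

Where does the change sit? The varied group stands on C7, which neither gains nor loses a bond as drawn. C7 lies next to C4 and O2, the two atoms between which Si9 moves. The group itself is bonded to none of C4, O2 or Si9.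

What should such a group do to the barrier? The forecaster reasoned that the polarized carbonyl at C7 would draw donation from the bent bonds of a cyclopropyl ring. A propyl chain was thought to offer only weak inductive donation. The forecaster pictured the transition state as a delocalized anionic fragment that would have lost much of the positive character at C7. The ring should therefore help the reactant more than the transition state. The forecaster concluded that the propyl member would have the lower barrier, and it also guessed the size of the gap between the two.

The level is ωB97M-V/def2-TZVP//B3LYP-D3(BJ)/def2-SVP in the gas phase and the energies are given in electronic energy, unless something else is named; a barrier is counted from the reactant at its lowest located minimum. As to the order of the two members, the blind forecast that the propyl member would have the lower barrier does not hold: the barrier in electronic energy above the reactant at its lowest located minimum at ωB97M-V/def2-TZVP//B3LYP-D3(BJ)/def2-SVP in the gas phase for the cyclopropyl member, 30.6 kcal/mol, is lower than that for the propyl member, 31.7 kcal/mol. The blind forecast of 1.5 kcal/mol for the gap by which the propyl member would lie below the other, both barriers taken in electronic energy above the reactant at its lowest located minimum at ωB97M-V/def2-TZVP//B3LYP-D3(BJ)/def2-SVP in the gas phase, came out 2.6 kcal/mol too large. In the calculation, the barrier in electronic energy above the reactant at its lowest located minimum at ωB97M-V/def2-TZVP//B3LYP-D3(BJ)/def2-SVP in the gas phase of the propyl member lies 1.1 kcal/mol above that of the cyclopropyl member.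

What happens at the two transition states? The bonds to look at are those on silicon, the atom in motion: Si9-C4 to the atom it leaves and Si9-O2 to the atom it reaches. Bond orders are Wiberg bond orders in the IAO basis, at B3LYP-D3(BJ)/def2-SVP. Set side by side, the two members are about the same in the Si9-O2 distance, the Si9-C4 distance, the share of its change in bond order that Si9-O2 has made and the share of its change in bond order that Si9-C4 has made, all at the transition state.

Within each member, the two silicon bonds can be held against each other. At the transition state of the cyclopropyl member, Si9-C4 and Si9-O2 are about equally far along. Likewise, at the transition state of the propyl member, Si9-C4 and Si9-O2 are about equally far along. And where on the path do the two saddle points stand? The transition state is central in both members.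

Where does each step end? The products are `[CH2:4]=[C:7]([O:2][Si:9](C)(C)C)C1CC1` and `[CH2:4]=[C:7](CCC)[O:2][Si:9](C)(C)C`, each with silicon on O2 and a double bond between C4 and C7. The reaction energy in electronic energy between the separate, relaxed molecules of the two sides at ωB97M-V/def2-TZVP//B3LYP-D3(BJ)/def2-SVP in the gas phase for the cyclopropyl member, -7.4 kcal/mol, is higher than that for the propyl member, -9.0 kcal/mol.

One pair of barriers remains, from the level that supplied the geometries. There, the barrier in electronic energy above the reactant at its lowest located minimum at B3LYP-D3(BJ)/def2-SVP in the gas phase for the propyl member, 35.6 kcal/mol, is higher than that for the cyclopropyl member, 34.1 kcal/mol.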